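Look at what sits on the reacting atoms in `[CH:9]#[N+:2][CH2-:8].C[C:7]1=[CH:3]C1>>C[C@@:7]12C[C@@H:3]1[CH:9]=[N:2][CH2:8]2`. Start with the open partner, `[CH:9]#[N+:2][CH2-:8]`, a chain of three heavy atoms. C9 is a terminal carbon with one hydrogen on it, and a triple bond joins it to N2. N2 bears the formal positive charge. Beyond N2 stands C8, a methylene end with the formal negative charge. So what do the two ends of the chain carry? One hydrogen on C9, two hydrogens on C8, and no other group.

Now the second partner, `C[C:7]1=[CH:3]C1`. It is a three-membered ring with a double bond between C3 and C7. C7 bears a methyl group, C3 bears one hydrogen, and the third ring atom is a methylene group joined to both of them.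

Which atoms meet, then? You have two ends on the chain and two carbons of the double bond, and the product `C[C@:7]12[CH2:8][N:2]=[CH:9][C@H:3]1C2` shows you the pairing. C9 is bonded to C3 there, and C8 is bonded to C7. The methyl group stands on C7, next to the methylene end, and the hydrogen-bearing C3 carries the former terminal carbon. Count the changes as drawn: two bonds form, C9-C3 and C8-C7, in the same step. C3-C7 drops to a single bond, and the three-membered ring stays closed. The carbon-nitrogen triple bond of the chain appears as a double bond in the product.

What has the product gained in rings? A five-membered ring that shares one edge with the three-membered ring. Its atoms are C7, C3, C9, N2 and C8. C7 holds four carbon neighbours: the methyl carbon, the ring methylene carbon, C3 and C8.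

How high is the saddle point on the way there?

Energies are electronic, at B3LYP-D3(BJ)/def2-SVP; the barrier is counted from the complex of the two partners; each number in a solvent rests on single points at the gas-phase geometries and is set against the gas phase; 0.5 kcal/mol or less counts as about the same. The calculation finds a barrier of 6.3 kcal/mol in the gas phase for this step. In the conductor-like model acetonitrile raises the barrier by 1.1 kcal/mol and toluene raises it by 0.6 kcal/mol. In SMD acetonitrile raises the barrier by 1.2 kcal/mol and toluene raises it by 0.6 kcal/mol. Which of the two continuum models is used, the conductor-like one or SMD, moves the barrier by no more than 0.5 kcal/mol for either solvent. Charges are IAO charges. The labelled atoms are C9, N2 and C8 of the chain and C7 and C3 of the ring, and at them C9-C3 and C8-C7 form and C3-C7 drops to a single bond. The labelled atoms bear 0.11 e less charge, whatever its sign, at the transition state than at the reactant end of the path. In every 100 steps computed alike whose labelled atoms bear over 0.10 e less charge, signs aside, at the transition state, acetonitrile in the conductor-like model lowers the barrier in 31, raises it in 33 and leaves it about the same in 36: this step belongs to the 33 with the higher barrier; in SMD acetonitrile raises this step's barrier.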